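Start with the two molecules as drawn. One is `CC[C:7]#[N+:3][CH2-:5]`. Its reacting unit runs from a methylene end, C5, with the formal negative charge, through N3, with the formal positive charge, to C7, which bears an ethyl group. N3 is triple-bonded to C7 and singly bonded to C5. The other molecule is `C[Se][CH:6]=[CH2:8]`. Its double bond joins C6 and C8. C6 carries a methylseleno group, attached through selenium, and C8 is a bare methylene end. Each molecule brings one carbon with a substituent and one without.

Which new bonds can these four carbons make? Two bonds form in either case, one from C7 and one from C5, and the double bond can be taken up in two ways. The substituted carbon at substituted carbon path is `CC[C:7]#[N+:3][CH2-:5].C[Se][CH:6]=[CH2:8]>>CC[C:7]1=[N:3][CH2:5][CH2:8][C@@H:6]1[Se]C`. Here C7-C6 and C5-C8 form, and the two substituted carbons end up bonded to each other. The substituted carbon at unsubstituted carbon path is `CC[C:7]#[N+:3][CH2-:5].C[Se][CH:6]=[CH2:8]>>CC[C:7]1=[N:3][CH2:5][C@H:6]([Se]C)[CH2:8]1`. Here C7-C8 and C5-C6 form, and the methylseleno group ends up on the carbon bonded to C5. On both paths the double bond between C6 and C8 drops to a single bond. The products are `CCC1=NCC[C@@H]1[Se]C` and `CCC1=NC[C@H]([Se]C)C1`. Each is a five-membered ring with one nitrogen in it, and the ethyl group stays on the ring carbon doubly bonded to that nitrogen. The methylseleno group stands next to that carbon in one ring and once removed from it in the other.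

What should the structures alone lead one to think? The forecaster reasoned, probably mistakenly, that C5 would be the nucleophilic end and C7 the electrophilic end; in a simple nitrile ylide like this one, the nucleophilic end is usually the nitrile carbon, C7. It reasoned that the methylseleno group would donate its lone pair into the double bond and would put the largest share of the occupied orbital on C8. From its premises, the forecaster argued that this orbital, meeting the empty orbital of the other molecule, would pair C8 with C7 and C6 with C5. It argued that C5 would also seek out C6 as the relatively electron-poor site. The forecaster reasoned that bonding C7 to C6 would bring the two substituted carbons next to each other and would carry a penalty. The forecaster expected that the substituted carbon at unsubstituted carbon path would have the lower barrier.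

Energies are given in electronic energy at ωB97M-V/def2-TZVP//B3LYP-D3(BJ)/def2-SVP in the gas phase and a barrier is counted from the separated molecules, unless something else is named. The blind forecast that the substituted carbon at unsubstituted carbon path would have the lower barrier does not hold: the barrier in electronic energy above the separated molecules at ωB97M-V/def2-TZVP//B3LYP-D3(BJ)/def2-SVP in the gas phase on the substituted carbon at substituted carbon path, 4.1 kcal/mol, and that on the substituted carbon at unsubstituted carbon path, 4.6 kcal/mol, are about the same.

What does each saddle point look like? Take the path that bonds C7 to C6. C7-C6 at the transition state of the substituted carbon at substituted carbon path, 2.46 Å, and C5-C8, 2.48 Å, are about the same. How far have these two bonds come? The bond orders are of Wiberg's kind, in the IAO basis, at B3LYP-D3(BJ)/def2-SVP. On that scale, C7-C6 stands at 19% of its change in bond order at the transition state of the substituted carbon at substituted carbon path, and C5-C8 stands at 23% of its change in bond order. At the transition state of the substituted carbon at substituted carbon path, C5-C8 and C7-C6 are about equally far along.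

Now the path that bonds C7 to C8. C7-C8 at the transition state of the substituted carbon at unsubstituted carbon path, 2.38 Å, is shorter than C5-C6, 2.62 Å. In bond order, C7-C8 stands at 25% of its change in bond order at the transition state of the substituted carbon at unsubstituted carbon path, and C5-C6 stands at 20% of its change in bond order. At the transition state of the substituted carbon at unsubstituted carbon path, C7-C8 and C5-C6 are about equally far along.

Where do the two saddle points lie between the starting molecules and the rings? The transition state is early in both paths.

How do the two barriers stand against each other from their common zero? The barrier in electronic energy above the separated molecules at ωB97M-V/def2-TZVP//B3LYP-D3(BJ)/def2-SVP in the gas phase of the substituted carbon at unsubstituted carbon path and that of the substituted carbon at substituted carbon path lie 0.5 kcal/mol apart, which counts as about the same. The substituted carbon at substituted carbon path and the substituted carbon at unsubstituted carbon path lie too close to name a winner.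

What separates the two rings once they have formed? The reaction energy in electronic energy between the separate, relaxed molecules of the two sides at ωB97M-V/def2-TZVP//B3LYP-D3(BJ)/def2-SVP in the gas phase on the substituted carbon at substituted carbon path, -79.5 kcal/mol, and that on the substituted carbon at unsubstituted carbon path, -78.7 kcal/mol, are about the same.

A second pair of barriers remains. The barrier in electronic energy above the separated molecules at B3LYP-D3(BJ)/def2-SVP in the gas phase on the substituted carbon at substituted carbon path, 1.8 kcal/mol, and that on the substituted carbon at unsubstituted carbon path, 2.3 kcal/mol, are about the same.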